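The reaction as drawn is `O=c1o[cH:3][c:1](C(F)(F)F)[cH:2][cH:5]1.CC(C)(C)[C:7]#[CH:6]>>CC(C)(C)[C:7]1=[CH:6][C@H:3]2OC(=O)[C@@H:5]1[CH:2]=[C:1]2C(F)(F)F`. In the six-membered ring of the pyrone, C5 stands next to the carbonyl carbon and C3 is bonded to the ring oxygen. C1 lies between C3 and C2 and carries the trifluoromethyl group. In the alkyne, C7 bears the tert-butyl group and C6 bears a hydrogen. Two bonds form, C5-C7 and C3-C6. C2-C1 rises to a double bond, C1-C3 and C2-C5 drop to single bonds, and C6-C7 drops from a triple to a double bond.

As drawn, from left to right, this step is a Diels-Alder reaction of a 2-pyrone with an alkyne.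

The forecaster reasoned that disrupting the pyrone ring would cost more than for an open-chain diene. It reasoned that the lactone and the trifluoromethyl group would lower the diene's orbital energies. The forecaster thought the alkyne electronically unactivated and the orbital match poor. The tert-butyl group was thought to add a further cost at the forming C5-C7 bond. The forecaster concluded that the barrier should exceed that of a typical activated case. For the overall energy, the forecaster reasoned that sigma bonds gained for pi bonds should release much energy. The loss of the pyrone's stabilisation and the cost of the bicyclic bridge would stand against that gain. The forecaster concluded that the adduct should lie below the separated molecules.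

For what comes next, energies are given in electronic energy at ωB97M-V/def2-TZVP//B3LYP-D3(BJ)/def2-SVP in the gas phase, unless something else is named, and a barrier is counted from the separated molecules. The calculation gives a barrier of 22.2 kcal/mol in electronic energy above the separated molecules at ωB97M-V/def2-TZVP//B3LYP-D3(BJ)/def2-SVP in the gas phase. The blind forecast of 28.0 kcal/mol for the barrier in electronic energy above the separated molecules at ωB97M-V/def2-TZVP//B3LYP-D3(BJ)/def2-SVP in the gas phase was 5.8 kcal/mol too high.

The zero-point term brings a barrier of 22.9 kcal/mol in electronic energy with zero-point energy above the separated molecules at ωB97M-V/def2-TZVP//B3LYP-D3(BJ)/def2-SVP in the gas phase. The enthalpy of activation is the heat content of the saddle point minus that of the separated molecules, with the zero-point and thermal terms included. Its value for this step is a barrier of 22.5 kcal/mol in enthalpy above the separated molecules at ωB97M-V/def2-TZVP//B3LYP-D3(BJ)/def2-SVP in the gas phase. Free energy enters next, with a barrier of 34.9 kcal/mol in free energy (harmonic, 1 atm) above the separated molecules at ωB97M-V/def2-TZVP//B3LYP-D3(BJ)/def2-SVP in the gas phase. The Grimme treatment of the low modes yields a barrier of 36.0 kcal/mol in free energy (low modes after Grimme, 1 atm) above the separated molecules at ωB97M-V/def2-TZVP//B3LYP-D3(BJ)/def2-SVP in the gas phase. The standard state is the last variable, with a barrier of 33.0 kcal/mol in free energy (harmonic, 1 M) above the separated molecules at ωB97M-V/def2-TZVP//B3LYP-D3(BJ)/def2-SVP in the gas phase. Both choices joined come to a barrier of 34.1 kcal/mol in free energy (low modes after Grimme, 1 M) above the separated molecules at ωB97M-V/def2-TZVP//B3LYP-D3(BJ)/def2-SVP in the gas phase.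

The same structures can also be taken through other levels: on the geometries optimised at B3LYP-D3(BJ)/def2-SVP, the saddle point's and those of the minima on both sides, the barrier in electronic energy above the separated molecules in the gas phase comes to 17.1 kcal/mol at B3LYP-D3(BJ)/def2-SVP, 18.9 kcal/mol at M06-2X/6-31G(d), 15.0 kcal/mol at PBE0-D3(BJ)/def2-SVP, 20.4 kcal/mol at ωB97X-D/def2-SVP and 22.2 kcal/mol at ωB97M-V/def2-TZVP. Taken one at a time, going from B3LYP-D3(BJ)/def2-SVP to M06-2X/6-31G(d)//B3LYP-D3(BJ)/def2-SVP, in electronic energy in the gas phase, raises the barrier, counted from the separated molecules, by 1.8 kcal/mol. Next, going from B3LYP-D3(BJ)/def2-SVP to PBE0-D3(BJ)/def2-SVP//B3LYP-D3(BJ)/def2-SVP, in electronic energy in the gas phase, lowers the barrier, counted from the separated molecules, by 2.1 kcal/mol. Finally, going from B3LYP-D3(BJ)/def2-SVP to ωB97X-D/def2-SVP//B3LYP-D3(BJ)/def2-SVP, in electronic energy in the gas phase, raises the barrier, counted from the separated molecules, by 3.3 kcal/mol.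

The step leads to the bridged adduct. The path carries a -35.6 kcal/mol reaction energy in electronic energy between the minima at the two ends of the path at ωB97M-V/def2-TZVP//B3LYP-D3(BJ)/def2-SVP in the gas phase. The geometry's own level returns a -31.1 kcal/mol reaction energy in electronic energy between the minima at the two ends of the path at B3LYP-D3(BJ)/def2-SVP in the gas phase. The separated species show a -41.5 kcal/mol reaction energy in electronic energy between the separate, relaxed molecules of the two sides at ωB97M-V/def2-TZVP//B3LYP-D3(BJ)/def2-SVP in the gas phase. Concerning the overall energy change, the blind forecast of -20.0 kcal/mol for the reaction energy in electronic energy between the separate, relaxed molecules of the two sides at ωB97M-V/def2-TZVP//B3LYP-D3(BJ)/def2-SVP in the gas phase was 21.5 kcal/mol too high.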